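`[N-:8]=[N+:5]=[O:4].COc1ccc(C[C:9]#[CH:3])cc1`

The ring in which the bonds change holds five atoms at the saddle point, O4, N5, N8, C9 and C3, and it belongs to the reaction `[N-:8]=[N+:5]=[O:4].COc1ccc(C[C:9]#[CH:3])cc1>>COc1ccc(C[c:9]2[n:8][n:5][o:4][cH:3]2)cc1`. As drawn, from left to right, this step is a 1,3-dipolar cycloaddition of nitrous oxide to an alkyne. In `[N-:8]=[N+:5]=[O:4]` the chain of three atoms runs through the middle nitrogen N5, so its two ends are O4 and N8. In `COc1ccc(C[C:9]#[CH:3])cc1` the triple bond joins C3, which carries a hydrogen, to C9, which carries the methylene group leading to the methoxy-substituted benzene ring. Two bonds form, O4-C3 and N8-C9, and each joins an end of the chain to an end of the triple bond. The product `COc1ccc(C[c:9]2[n:8][n:5][o:4][cH:3]2)cc1` has both bonds in place, with the methylene group on C9 and the hydrogen on C3.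

How high does the saddle point stand above the separated molecules, and how far does that number differ from one level to the next? What energy separates the two sides of the step at each level? The saddle point and the minima on both sides were optimised at B3LYP-D3(BJ)/def2-SVP, and every other level here is a single point on those geometries. For the energies, the level is B3LYP-D3(BJ)/def2-SVP in the gas phase and the energies are given in electronic energy, unless something else is named; a barrier is counted from the separated molecules. The calculation gives a 23.1 kcal/mol barrier in electronic energy above the separated molecules at B3LYP-D3(BJ)/def2-SVP in the gas phase. Alongside it stands a -45.2 kcal/mol reaction energy in electronic energy between the separate, relaxed molecules of the two sides at B3LYP-D3(BJ)/def2-SVP in the gas phase.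

The first single point keeps the basis set and leaves out the dispersion term. It yields a 27.6 kcal/mol barrier in electronic energy above the separated molecules at B3LYP/def2-SVP//B3LYP-D3(BJ)/def2-SVP in the gas phase. Going from B3LYP-D3(BJ)/def2-SVP to B3LYP/def2-SVP//B3LYP-D3(BJ)/def2-SVP, in electronic energy in the gas phase, raises the barrier, counted from the separated molecules, by 4.5 kcal/mol. For the two sides of the step, the same single point yields a -41.2 kcal/mol reaction energy in electronic energy between the separate, relaxed molecules of the two sides at B3LYP/def2-SVP//B3LYP-D3(BJ)/def2-SVP in the gas phase.

The next single point keeps the functional and the dispersion term and changes the basis set. The result is a 26.4 kcal/mol barrier in electronic energy above the separated molecules at B3LYP-D3(BJ)/def2-TZVP//B3LYP-D3(BJ)/def2-SVP in the gas phase. Going from B3LYP-D3(BJ)/def2-SVP to B3LYP-D3(BJ)/def2-TZVP//B3LYP-D3(BJ)/def2-SVP, in electronic energy in the gas phase, raises the barrier, counted from the separated molecules, by 3.3 kcal/mol. Beside this barrier comes a -39.5 kcal/mol reaction energy in electronic energy between the separate, relaxed molecules of the two sides at B3LYP-D3(BJ)/def2-TZVP//B3LYP-D3(BJ)/def2-SVP in the gas phase.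

The last single point changes both the functional and the basis set. Its result is a 28.9 kcal/mol barrier in electronic energy above the separated molecules at M06-2X/6-311+G(d,p)//B3LYP-D3(BJ)/def2-SVP in the gas phase. Going from B3LYP-D3(BJ)/def2-SVP to M06-2X/6-311+G(d,p)//B3LYP-D3(BJ)/def2-SVP, in electronic energy in the gas phase, raises the barrier, counted from the separated molecules, by 5.8 kcal/mol. The two sides of the step are then separated by a -44.8 kcal/mol reaction energy in electronic energy between the separate, relaxed molecules of the two sides at M06-2X/6-311+G(d,p)//B3LYP-D3(BJ)/def2-SVP in the gas phase.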